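Here is our step for today, class: `O=[N+]([O-])c1ccc([C:5]#[N+:7][CH-:6][C:8](C(F)(F)F)=[CH2:2])cc1>>O=[N+]([O-])c1ccc([C:5]2=[N:7][CH:6]=[C:8](C(F)(F)F)[CH2:2]2)cc1`. Start with the left-hand side. What sits on the reacting atoms? C5 carries a phenyl ring that bears a nitro group, and it is triply bonded to N7, which holds the formal positive charge. C6, bonded to N7, holds one hydrogen and the formal negative charge. C8 carries the trifluoromethyl group, and C2 is the methylene end of its double bond.

Now the right-hand side. What has to change? The new bond is C5-C2. C6-C8 rises to a double bond, C5-N7 drops to a double bond, and C8-C2 drops to a single bond. Walk round the product and you pass C5, N7, C6, C8 and C2, then arrive back at C5. So an open chain has become a five-membered ring.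

As drawn, from left to right, this step is a 1,5-electrocyclisation of a C-vinyl nitrile ylide.

So what is open here? How high is the barrier of this step? And does one saddle point carry one number, or several, each of them correct?

You need a convention before you can answer. Unless something else is named, barriers are counted from the reactant at its lowest located minimum and given in electronic energy, in the gas phase, at ωB97M-V/def2-TZVP//B3LYP-D3(BJ)/def2-SVP.

How high is it, then? For this saddle point the calculation gives a barrier of 9.1 kcal/mol at ωB97M-V/def2-TZVP//B3LYP-D3(BJ)/def2-SVP in the gas phase, in electronic energy, above the reactant at its lowest located minimum.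

Is that the one number you can quote? Hold the structures still, change the level of theory, and one set of structures, the saddle point and the minima on both sides as optimised at B3LYP-D3(BJ)/def2-SVP, gives a barrier in electronic energy above the reactant at its lowest located minimum in the gas phase of 13.8 kcal/mol at B3LYP-D3(BJ)/def2-SVP, 13.7 kcal/mol at B3LYP/6-31G(d), 12.4 kcal/mol at M06-2X/6-311+G(d,p), 11.3 kcal/mol at PBE0-D3(BJ)/def2-TZVP and 9.1 kcal/mol at ωB97M-V/def2-TZVP.

Now take the level that produced those structures as your reference. What does each neighbour do to the barrier, seen from there? Begin with the first comparison: in electronic energy in the gas phase, the change from B3LYP-D3(BJ)/def2-SVP to B3LYP/6-31G(d)//B3LYP-D3(BJ)/def2-SVP moves the barrier, counted from the reactant at its lowest located minimum, by 0.1 kcal/mol: the two values count as about the same. Move on to the second, where in electronic energy in the gas phase, the change from B3LYP-D3(BJ)/def2-SVP to M06-2X/6-311+G(d,p)//B3LYP-D3(BJ)/def2-SVP lowers the barrier, counted from the reactant at its lowest located minimum, by 1.4 kcal/mol. And the third? Here in electronic energy in the gas phase, the change from B3LYP-D3(BJ)/def2-SVP to PBE0-D3(BJ)/def2-TZVP//B3LYP-D3(BJ)/def2-SVP lowers the barrier, counted from the reactant at its lowest located minimum, by 2.5 kcal/mol.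

Where does the step lead? It leads to the ring you walked round a moment ago, `O=[N+]([O-])c1ccc(C2=NC=C(C(F)(F)F)C2)cc1`. The path has a reaction energy of -44.7 kcal/mol at B3LYP-D3(BJ)/def2-SVP in the gas phase, in electronic energy, between the minima at the two ends of the path. It also has a reaction energy of -54.6 kcal/mol at ωB97M-V/def2-TZVP//B3LYP-D3(BJ)/def2-SVP in the gas phase, in electronic energy, between the minima at the two ends of the path.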